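The forecaster had the drawn structures and the bonds that change, and none of the calculated numbers. The step in front of it was this: `COc1c2c(OC)cc(C)c(-c3cc(c4c([c:8]3[O-:2])[C@@H](C)N[C@@H](C4)C)Br)c2ccc1.[CH2:1](C=C)[Br:3]>>N1[C@H](C)Cc2c(Br)cc([c:8](c2[C@H]1C)[O:2][CH2:1]C=C)-c1c2cccc(OC)c2c(OC)cc1C.[Br-:3]`. The drawing shows an SN2 attack on an alkyl halide by an aryloxide. The substrate carries its negative charge on O2, which sits on ring carbon C8. That benzene ring also bears a bromine, a naphthalene unit with two methoxy groups and a methyl group, and a fused six-membered ring holding the amine nitrogen and two methyl-bearing carbons. In the allyl bromide, Br3 sits on the methylene carbon C1, next to the vinyl group. Between the two sides of the arrow, O2-C1 forms and C1-Br3 breaks, and the bromine appears as bromide.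

The forecaster pictured O2 attacking C1 from the rear and pushing out bromide. The forecaster thought the barrier would be the cost of moving charge from the oxygen onto the departing bromine. It reasoned that the ring would spread the charge on O2 and that the oxygen should be much less reactive than a simple alkoxide. The forecaster judged that the groups on both sides of the oxygen would make access harder, although the small primary allyl bromide should approach readily. The forecaster argued that the vinyl group should help the transition state by conjugating with the orbital at C1 and that bromide should be an excellent leaving group. From these opposing reasons the forecaster inferred one figure for the barrier. The forecaster expected C1-Br3 to be stretched at the saddle point and O2-C1 to be long there, and it guessed one length for each.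

Behind both energies and geometries stands OrbMol v2, which is a neural network potential. Here, gas-phase electronic energy is meant, measured from the two partners' complex, except where stated. The step comes out with a barrier of 13.1 kcal/mol. The blind forecast of 13.0 kcal/mol for the barrier lies 0.1 kcal/mol under the calculated value. A single initial conformer lies behind the barrier.

Now the geometry around the reacting carbon. The three atoms involved make an angle O2-C1-Br3 of 166° in the transition structure. For the bonds themselves, bond orders (Wiberg) and charges stem from GFN2-xTB. The link between the ring and the oxygen appears as C8-O2 with a bond order of 1.31 at the saddle point. The two bonds at the methylene carbon show O2-C1 with a bond order of 0.27 and C1-Br3 with a bond order of 0.47.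

The distances remain. The breaking bond shows C1-Br3 measuring 1.98 Å at the path's reactant end and C1-Br3 measuring 2.46 Å in the transition structure. The forecast of 2.35 Å for C1-Br3 is 0.11 Å shorter than the calculated value. The forming bond comes next, with O2-C1 of length 1.45 Å at the path's end and O2-C1 measuring 2.09 Å in the transition state. The guess of 2.02 Å for O2-C1 is 0.07 Å shorter than the calculated value. The potential was trained to match ωB97M-V/def2-TZVPD.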